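Start with what is drawn: `[CH2:3](CNC(=O)C1CC1)n1c2ccccc2cc1.c1ccc2c(c1)C(=O)[N:7]([O:2])C2=O>>C([CH:3]n1c2ccccc2cc1)NC(C1CC1)=O.O=C1c2c(C(=O)[N:7]1[OH:2])cccc2`. On the left you have the substrate and the phthalimide oxyl. C3 is bonded to the ring nitrogen of the fused ring system, to a methylene group that carries the amide, and to H3. O2 is bonded to N7, and N7 stands between the two carbonyl groups of the five-membered imide ring. What differs on the right? O2 carries the former H3, and C3 has lost it. The C3-H3 bond breaks and the H3-O2 bond forms. This is a hydrogen atom transfer to the phthalimide N-oxyl radical.

How would you reason from here with the drawings alone? The forecaster had the structures, the changing bonds, the method and what was asked, and no number. The forecaster reasoned that the two carbonyl groups made O2 electrophilic. It argued that the nitrogen next to C3 made the C3-H3 bond a good partner for O2. And the bond strengths? The forecaster judged that the C3-H3 bond would be moderately weakened and would stay a little stronger than the new oxygen-hydrogen bond. A transfer close to thermoneutral and slightly uphill was expected. Favourable contacts between the partners would be lost at the saddle point, and that would add somewhat to the barrier. And the shape of the transition state? The forecaster pictured it as roughly central and slightly late. It expected a stretched C3-H3 bond. It expected H3-O2 to be the shorter distance because oxygen-hydrogen bonds were intrinsically shorter.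

Now you can turn to the calculation. Behind both geometries and energies stands OrbMol v2, a neural network potential. The potential was built to copy ωB97M-V/def2-TZVPD. A small network taught on like steps at the potential's target DFT level adjusted the electronic energies and left the geometries unchanged. Barriers are counted from the complex of the two partners, as gas-phase electronic energy.

How high is the climb? The calculation arrives at an activation barrier of 21.8 kcal/mol. The blind forecast of 14.0 kcal/mol for the barrier proved 7.8 kcal/mol too low. For the balance of the whole step you have a reaction energy of 6.6 kcal/mol between the two end minima, the products staying together as one complex. At this level, and between these minima, the transfer is further uphill than the forecaster expected. The barrier counts from a single conformer and arrangement of the partners, and a lower one may exist.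

Now the geometry. What do you see on the oxyl side? The optimised structures give N7-O2 at 1.25 Å at the start of the path, N7-O2 at 1.33 Å at the saddle point and N7-O2 at 1.37 Å at the path's product end. Next, take the bond that breaks, where you find C3-H3 measuring 1.09 Å at the reactant end of the path and C3-H3 at 1.31 Å at the saddle point. The guess of 1.30 Å for C3-H3 turned out 0.01 Å too short. And the bond that forms? Here you find H3-O2 of length 0.99 Å at the end of the path and H3-O2 at 1.24 Å at the saddle point. The forecast of 1.20 Å for H3-O2 lay 0.04 Å too short. Electronic energies include no zero-point energy, while a hydrogen moves in this step. A hydrogen bond that is not drawn joins the former H3 to a carbonyl oxygen (four bonds from C3) at the end.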